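Begin with what the drawing shows and nothing beyond it: `Clc1ccccc1[N:3]=[N+:2]=[N-:7]` and `FC(F)(F)C[C:6]#[CH:4]`. In the azide, N3 carries the aromatic ring, and the chlorine stands on the ring carbon next to the one bonded to N3. N2 sits in the middle of the chain, and N7 sits at its free end with no substituent. In the alkyne, C4 carries only a hydrogen, while C6 carries the methylene group that links it to the trifluoromethyl group.

What must be settled before any energy means anything? Which end of the azide meets which carbon of the triple bond. That question has two answers. One is the substituted carbon at terminal nitrogen path, `Clc1ccccc1[N:3]=[N+:2]=[N-:7].FC(F)(F)C[C:6]#[CH:4]>>FC(F)(F)C[c:6]1[n:7][n:2][n:3](-c2ccccc2Cl)[cH:4]1`, whose new bonds are N3-C4 and N7-C6. The other is the substituted carbon at substituted nitrogen path, `Clc1ccccc1[N:3]=[N+:2]=[N-:7].FC(F)(F)C[C:6]#[CH:4]>>FC(F)(F)C[c:6]1[n:3](-c2ccccc2Cl)[n:2][n:7][cH:4]1`, whose new bonds are N3-C6 and N7-C4. The two products are `FC(F)(F)C[c:6]1[cH:4][n:3](-c2ccccc2Cl)[n:2][n:7]1` and `FC(F)(F)C[c:6]1[cH:4][n:7][n:2][n:3]1-c1ccccc1Cl`. In the latter, the ring carbon bearing the trifluoroethyl group stands directly beside the nitrogen that carries the aromatic ring. In the former, C4 lies between those two atoms.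

What would one look for in the structures alone? The forecaster mistook N7 for the more nucleophilic end of the azide and N3 for the electrophilic end, whereas in an azide the substituted nitrogen is the nucleophilic end and the terminal nitrogen the electrophilic one. The forecaster reasoned that the trifluoroethyl group would polarise the triple bond and that C4 would be the better electron acceptor. The forecaster expected that this polarisation would pair N7 with C6 and N3 with C4, though that is the reverse of what the forecaster's own premises imply. The forecaster thought that the other path would force the trifluoroethyl group and the chlorinated aromatic ring into the same region of the forming ring. The forecaster judged that nothing in that path would compensate. The forecaster expected that the substituted carbon at terminal nitrogen path would have the lower barrier.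

Unless something else is named, an energy here is an electronic energy at ωB97M-V/def2-TZVP on geometries from B3LYP-D3(BJ)/def2-SVP in the gas phase and a barrier is counted from the separated molecules. On the two barriers, the blind forecast that the substituted carbon at terminal nitrogen path would have the lower barrier does not hold: the barrier in electronic energy above the separated molecules at ωB97M-V/def2-TZVP//B3LYP-D3(BJ)/def2-SVP in the gas phase on the substituted carbon at terminal nitrogen path, 17.0 kcal/mol, and that on the substituted carbon at substituted nitrogen path, 17.1 kcal/mol, are about the same.

Those are heights alone. What is happening to the bonds at each saddle point, and does either path make one new bond while the other waits? Charges are IAO charges and bond orders are Wiberg bond orders in the IAO basis, at B3LYP-D3(BJ)/def2-SVP. On the path that joins N3 to C4, N3-C4 stands at 22% of its change in bond order at the transition state of the substituted carbon at terminal nitrogen path, and N7-C6 stands at 23% of its change in bond order. At the transition state of the substituted carbon at terminal nitrogen path, N7-C6 and N3-C4 are about equally far along. Turning to the path that joins N3 to C6, N3-C6 stands at 20% of its change in bond order at the transition state of the substituted carbon at substituted nitrogen path, and N7-C4 stands at 25% of its change in bond order. As for the position of the saddle point along the way, the transition state is early in both paths.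

What does the gap between the two barriers come to? The barrier in electronic energy above the separated molecules at ωB97M-V/def2-TZVP//B3LYP-D3(BJ)/def2-SVP in the gas phase of the substituted carbon at substituted nitrogen path and that of the substituted carbon at terminal nitrogen path lie 0.1 kcal/mol apart, which counts as about the same. The substituted carbon at terminal nitrogen path and the substituted carbon at substituted nitrogen path lie too close to name a winner.

Does anything still separate the two saddle points? The reacting atoms can be compared one at a time. At the nitrogen bearing the aromatic ring, the charge on N3 at the transition state of the substituted carbon at terminal nitrogen path, -0.17 e, is more positive than that at the transition state of the substituted carbon at substituted nitrogen path, -0.20 e. The free end of the azide comes next, with N7 with a charge of -0.15 e at the transition state of the substituted carbon at terminal nitrogen path against N7 with a charge of -0.13 e at the transition state of the substituted carbon at substituted nitrogen path. On the alkyne, the carbon bearing hydrogen shows C4 with a charge of -0.17 e at the transition state of the substituted carbon at terminal nitrogen path and C4 with a charge of -0.20 e at the transition state of the substituted carbon at substituted nitrogen path. The carbon bearing the substituent shows C6 with a charge of -0.04 e at the transition state of the substituted carbon at terminal nitrogen path and C6 with a charge of -0.01 e at the transition state of the substituted carbon at substituted nitrogen path.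

What of the far end of each path, the two rings themselves? The reaction energy in electronic energy between the separate, relaxed molecules of the two sides at ωB97M-V/def2-TZVP//B3LYP-D3(BJ)/def2-SVP in the gas phase on the substituted carbon at terminal nitrogen path, -75.4 kcal/mol, and that on the substituted carbon at substituted nitrogen path, -74.9 kcal/mol, are about the same.

One check remains for a sceptic: the barriers at the level that supplied the geometries. The barrier in electronic energy above the separated molecules at B3LYP-D3(BJ)/def2-SVP in the gas phase on the substituted carbon at terminal nitrogen path, 12.3 kcal/mol, and that on the substituted carbon at substituted nitrogen path, 12.3 kcal/mol, are about the same.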